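`[CH-:5]=[NH2+:8].NOC[CH3:7]`

Three atoms make up the ring in which the bonds change at the saddle point: C5, C7 and H7. What has to be known about them is read off the structures. In `[CH-:5]=[NH2+:8]` the carbon C5 carries a formal negative charge and is drawn with a double bond to N8, which carries the formal positive charge. In `NOC[CH3:7]` the atom C7 is the carbon of the terminal methyl group, and H7 is one of its hydrogens. The product is `NOC[CH2:7][CH2:5][NH2:8]`. There C5 stands between C7 and H7, so C5-C7 forms, C5-H7 forms and C7-H7 breaks, while C5-N8 drops to a single bond. The carbon of the small molecule thus enters a carbon-hydrogen bond of the other.

The saddle point and the minima on both sides of it were optimised at B3LYP-D3(BJ)/def2-SVP in the gas phase; each other level is a single point on those same structures. How high is the barrier, and how much does that number depend on the level that is asked? Before any answer can be read, the convention must be fixed: unless something else is named, an energy here is an electronic energy at B3LYP-D3(BJ)/def2-SVP in the gas phase, and a barrier is counted from the separated molecules.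

What does the geometry's own level give, and what do the other three give on its structures? According to the calculation, keeping the structures of the saddle point and of the minima on both sides as B3LYP-D3(BJ)/def2-SVP gave them, the barrier in electronic energy above the separated molecules in the gas phase is 16.8 kcal/mol at B3LYP-D3(BJ)/def2-SVP, 21.2 kcal/mol at B3LYP/def2-SVP, 25.2 kcal/mol at M06-2X/def2-TZVP and 26.7 kcal/mol at ωB97M-V/def2-TZVP.

What remains to be asked is how each of the three stands against the level of the geometry, taken in the same order. For the level of the same basis set, the calculation says that set against B3LYP-D3(BJ)/def2-SVP, B3LYP/def2-SVP//B3LYP-D3(BJ)/def2-SVP raises the barrier, counted from the separated molecules, by 4.4 kcal/mol, both in electronic energy in the gas phase. Next comes a level with another basis set, and here, set against B3LYP-D3(BJ)/def2-SVP, M06-2X/def2-TZVP//B3LYP-D3(BJ)/def2-SVP raises the barrier, counted from the separated molecules, by 8.4 kcal/mol, both in electronic energy in the gas phase. For the remaining level the calculation finds that set against B3LYP-D3(BJ)/def2-SVP, ωB97M-V/def2-TZVP//B3LYP-D3(BJ)/def2-SVP raises the barrier, counted from the separated molecules, by 9.9 kcal/mol, both in electronic energy in the gas phase.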